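`Fc1ccc(/[CH:2]=[CH:5]/[CH2:4][N:6]=[N+:1]=[N-:3])cc1`

A para-fluorophenyl ring sits on C2 and an azide group on C4 in the reaction `Fc1ccc(/[CH:2]=[CH:5]/[CH2:4][N:6]=[N+:1]=[N-:3])cc1>>Fc1ccc([C@H:2]([N:3]=[N+:1]=[N-:6])[CH:5]=[CH2:4])cc1`. The step drawn here, read from left to right, is a [3,3]-sigmatropic shift of an allylic azide (Winstein rearrangement). In the reactant, C2 and C5 are the two carbons of a trans double bond. C2 carries the aryl ring and one hydrogen, and C5 carries one hydrogen and the methylene carbon C4. The fluorine stands para to C2 on the ring, and neither C5 nor C4 bears any substituent beyond hydrogen and the atoms of the reacting chain. C4 is bonded to N6, the inner nitrogen of the azide, and the nitrogen chain continues through the central N1 to the terminal N3. The reacting atoms thus run from C2 through C5, C4, N6 and N1 to N3. Reactant and product are isomers: no atom enters or leaves. N3-C2 is the new bond, joining the terminal nitrogen of the azide to the aryl-bearing carbon. N6-C4 breaks, C4-C5 rises to a double bond and C5-C2 drops to a single bond. N3-N1 and N1-N6 are drawn as double bonds on both sides of the arrow. The formal negative charge stands on N3 in the reactant and on N6 in the product, with N1 positive in both. The product has a terminal vinyl group, made up of C5 and the methylene end C4. C2 now bears the aryl ring, one hydrogen, the azide through N3, and the vinyl group, and it is drawn as a stereocentre of defined configuration. Both barriers are electronic energies in the gas phase, counted from the reactant at its lowest located minimum, on geometries from B3LYP-D3(BJ)/def2-SVP. This step's barrier is 25.1 kcal/mol at B3LYP-D3(BJ)/def2-SVP and 27.9 kcal/mol at ωB97M-V/def2-TZVP: it moves by +2.8 kcal/mol. Among the 54 steps of its class computed alike the median move is +2.5 kcal/mol; between +2.2 kcal/mol and +3.3 kcal/mol lie eight of ten: this step lies inside that span. What to allow for on a next step of this class computed alike: 0.8 kcal/mol around the barrier at B3LYP-D3(BJ)/def2-SVP with the class's median added, as in eight of ten or more of these steps. On this step itself 25.1 kcal/mol with the median added gives 27.6 kcal/mol, 0.3 kcal/mol from the 27.9 kcal/mol at ωB97M-V/def2-TZVP: within that allowance; without the median added the miss is 2.8 kcal/mol; this step is one of the 54 steps counted.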